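Start with the two molecules as drawn. The diene `CC(=O)O/[CH:8]=[CH:2]/[CH:4]=[CH2:3]` has four carbons in a row, C8, C2, C4 and C3. An acetoxy group hangs on C8 through its oxygen, while C3 at the other end is a plain methylene. The alkene partner `COC(=O)[CH:7]=[CH2:9]` carries a methyl ester on C7, and C9 is its unsubstituted methylene end. The product `COC(=O)[C@H:7]1[C@@H:8](OC(C)=O)[CH:2]=[CH:4][CH2:3][CH2:9]1` is a cyclohexene in which the acetoxy-bearing carbon and the ester-bearing carbon are neighbours.

Reading from one side of the arrow to the other, two bonds form: C3-C9 is a new bond between the two methylene ends, and C8-C7 is a new bond between the two substituted carbons. C3-C4 drops to a single bond, C2-C8 drops to a single bond, and C9-C7 drops to a single bond. C4-C2 rises to a double bond, which becomes the alkene of the new ring. At the saddle point the reacting atoms form a ring of six atoms, with the diene s-cis and the approach endo. That saddle point, and the minima on both sides of it, were optimised at B3LYP-D3(BJ)/def2-SVP in the gas phase; every other level named below is a single point on those structures.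

What a bench chemist wants to know next is plain. How high is the hill between the two separate molecules and the cyclohexene? How far apart do the values lie when other levels are applied to the same structures? One convention comes before any value: unless something else is named, an energy here is an electronic energy at B3LYP-D3(BJ)/def2-SVP in the gas phase, and a barrier is counted from the separated molecules.

For the hill itself, with the saddle point and the minima on both sides kept as optimised at B3LYP-D3(BJ)/def2-SVP, the barrier in electronic energy above the separated molecules in the gas phase comes to 5.5 kcal/mol at B3LYP-D3(BJ)/def2-SVP, 17.7 kcal/mol at B3LYP/def2-SVP, 13.4 kcal/mol at ωB97M-V/def2-TZVP and 9.9 kcal/mol at ωB97X-D/def2-SVP.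

The energy set free on closing the ring is a separate matter. The geometry's own level yields a reaction energy of -46.8 kcal/mol in electronic energy between the separate, relaxed molecules of the two sides at B3LYP-D3(BJ)/def2-SVP in the gas phase. The calculation then finds a reaction energy of -36.2 kcal/mol in electronic energy between the separate, relaxed molecules of the two sides at B3LYP/def2-SVP//B3LYP-D3(BJ)/def2-SVP in the gas phase. The next entry is a reaction energy of -48.1 kcal/mol in electronic energy between the separate, relaxed molecules of the two sides at ωB97M-V/def2-TZVP//B3LYP-D3(BJ)/def2-SVP in the gas phase. The fourth level returns a reaction energy of -53.9 kcal/mol in electronic energy between the separate, relaxed molecules of the two sides at ωB97X-D/def2-SVP//B3LYP-D3(BJ)/def2-SVP in the gas phase.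

Now the differences in the barrier against the geometry's own level, in the same order. To begin, in electronic energy in the gas phase, the change from B3LYP-D3(BJ)/def2-SVP to B3LYP/def2-SVP//B3LYP-D3(BJ)/def2-SVP raises the barrier, counted from the separated molecules, by 12.2 kcal/mol. Next, in electronic energy in the gas phase, the change from B3LYP-D3(BJ)/def2-SVP to ωB97M-V/def2-TZVP//B3LYP-D3(BJ)/def2-SVP raises the barrier, counted from the separated molecules, by 8.0 kcal/mol. Finally, in electronic energy in the gas phase, the change from B3LYP-D3(BJ)/def2-SVP to ωB97X-D/def2-SVP//B3LYP-D3(BJ)/def2-SVP raises the barrier, counted from the separated molecules, by 4.4 kcal/mol.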